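Which bonds have to be made and broken in `C[C:9]1=[C:1](c2cccc(Cl)c2)[N:7](C)[C:3](=[O:5])[C:2]1=O>>C[C:9](/[C:1](c1cccc(Cl)c1)=[N:7]/C)=[C:2]=O.[C-:3]#[O+:5]`?

As drawn, from left to right, this step is a loss of carbon monoxide from a pyrrole-2,3-dione to an imidoylketene.

Two bonds have to break, N7-C3 and C3-C2, and no pair of atoms gains a bond that it lacks in the reactant. Both of these bonds end at C3, so C3 is cut away from the ring and keeps only O5.

Now look at the reactant as drawn. It holds a five-membered ring made up of C9, C1, N7, C3 and C2. C9 carries a methyl group and is double-bonded to C1. C1 carries a meta-chlorophenyl group. N7 carries a methyl group and is bonded to both C1 and C3. C3 is a carbonyl carbon, double-bonded to O5. C2 is a carbonyl carbon as well; its oxygen has no label, and it is bonded to C3 and C9. The reactant therefore has two neighbouring carbonyl groups, and the one at C3 is an amide carbonyl through its bond to N7.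

The other four changes are changes of bond order. C3-O5 rises to a triple bond, and the departing fragment is carbon monoxide, drawn with a negative formal charge on C3 and a positive one on O5. In the open-chain product, N7-C1 rises to a double bond and C9-C1 drops to a single bond, which gives an imine carbon at C1 that keeps its aryl group. C2-C9 rises to a double bond, so C2 now bears two double bonds, one to C9 and one to its oxygen, while C9 keeps its methyl group.

On geometries from B3LYP-D3(BJ)/def2-SVP throughout: electronic energies in the gas phase, with barriers from the reactant at its lowest located minimum.

51.0 kcal/mol at B3LYP/def2-SVP, 50.3 kcal/mol at B3LYP-D3(BJ)/def2-SVP: this step's barrier moves by -0.7 kcal/mol between the two.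

The 84 steps of its class computed alike show -0.5 kcal/mol in the median for that change, eight of ten between -1.0 kcal/mol and -0.1 kcal/mol: this step lies inside that span.

Between B3LYP/def2-SVP and B3LYP-D3(BJ)/def2-SVP the class's median move is small, -0.5 kcal/mol: on a next step of this class computed alike it is the allowance that counts: 0.5 kcal/mol around the barrier at B3LYP/def2-SVP with the median added, as in eight of ten or more of these steps.

This step's own sum, 50.5 kcal/mol, misses its barrier at B3LYP-D3(BJ)/def2-SVP by 0.2 kcal/mol: within the allowance.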